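`[CH2:2]=[NH+:8][CH2-:1].C[C:9](C)=[CH:5]OC(F)(F)F`

Both alkenes carry two methyl groups on C9 and one hydrogen on C5, and they part company only in the remaining group on C5. In `CC(C)=COC(F)(F)F` that group is trifluoromethoxy, and in `CC(C)=CC(F)(F)F` it is trifluoromethyl. Each alkene meets the same dipole, `[CH2:2]=[NH+:8][CH2-:1]`, whose end carbons are C1 and C2 with N8 between them. For the trifluoromethoxy member, the reaction as drawn is `[CH2:2]=[NH+:8][CH2-:1].C[C:9](C)=[CH:5]OC(F)(F)F>>C[C:9]1(C)[CH2:2][NH:8][CH2:1][C@H:5]1OC(F)(F)F`. The two bonds that form are C2-C9 and C1-C5, and they close a five-membered ring. C9-C5 and C2-N8 drop to single bonds. The group that varies sits directly on C5, an atom that gains a bond.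

The forecaster reasoned that the cost of closing onto C9 would be shared by both members. It reasoned that the difference would come from C5 alone. The forecaster expected the trifluoromethyl group to pull electron density out of the double bond and make C5 a readier target for the carbanion end at C1, but it probably mistook the site, since such a group usually makes the far carbon, C9, the electrophilic one. It thought the oxygen lone pair of the trifluoromethoxy group would donate into the double bond. The forecaster assumed that the trifluoromethyl attached to that oxygen would only blunt this donation. The forecaster concluded that the trifluoromethyl member would have the lower barrier. It also judged how wide the gap would be.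

The level is ωB97M-V/def2-TZVP//B3LYP-D3(BJ)/def2-SVP in the gas phase, the energies are given in electronic energy and a barrier is counted from the separated molecules, unless something else is named. On the order of the two members, the blind forecast that the trifluoromethyl member would have the lower barrier holds: the barrier in electronic energy above the separated molecules at ωB97M-V/def2-TZVP//B3LYP-D3(BJ)/def2-SVP in the gas phase for the trifluoromethyl member, -1.7 kcal/mol, is lower than that for the trifluoromethoxy member, 1.9 kcal/mol. The blind forecast of 1.5 kcal/mol for the gap by which the trifluoromethyl member would lie below the other, both barriers taken in electronic energy above the separated molecules at ωB97M-V/def2-TZVP//B3LYP-D3(BJ)/def2-SVP in the gas phase, came out 2.1 kcal/mol too small. In the calculation, the barrier in electronic energy above the separated molecules at ωB97M-V/def2-TZVP//B3LYP-D3(BJ)/def2-SVP in the gas phase of the trifluoromethoxy member lies 3.6 kcal/mol above that of the trifluoromethyl member.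

The group stands on C5. The next bond to ask about is C1-C5. The bond orders are of Wiberg's kind, in the IAO basis, at B3LYP-D3(BJ)/def2-SVP. C1-C5 at the transition state of the trifluoromethyl member, 2.64 Å, is longer than that bond at the transition state of the trifluoromethoxy member, 2.50 Å. The share of its change in bond order that C1-C5 has made at the transition state of the trifluoromethyl member, 17%, is smaller than that at the transition state of the trifluoromethoxy member, 23%. Turning to C2-C9, the two members are about the same in the C2-C9 distance and the share of its change in bond order that C2-C9 has made, all at the transition state. Inside the trifluoromethoxy member, C2-C9 at the transition state of the trifluoromethoxy member, 2.43 Å, is shorter than C1-C5, 2.50 Å. Inside the trifluoromethyl member, C1-C5 at the transition state of the trifluoromethyl member, 2.64 Å, is longer than C2-C9, 2.45 Å. How evenly the two new bonds have come is a separate question. At the transition state of the trifluoromethoxy member, C2-C9 and C1-C5 are about equally far along. C2-C9 and C1-C5 are about equally far along at the transition state of the trifluoromethyl member. As for the place of the saddle point on the path, the transition state is early in both members. Where the step ends, the reaction energy in electronic energy between the separate, relaxed molecules of the two sides at ωB97M-V/def2-TZVP//B3LYP-D3(BJ)/def2-SVP in the gas phase for the trifluoromethyl member, -72.9 kcal/mol, and that for the trifluoromethoxy member, -72.4 kcal/mol, are about the same. The barrier in electronic energy above the separated molecules at B3LYP-D3(BJ)/def2-SVP in the gas phase for the trifluoromethyl member, -4.9 kcal/mol, is lower than that for the trifluoromethoxy member, -0.3 kcal/mol.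

Which distance at the transition state goes with the lower barrier in this pair?

In this pair the lower barrier in electronic energy above the separated molecules at ωB97M-V/def2-TZVP//B3LYP-D3(BJ)/def2-SVP in the gas phase goes with the longer C1-C5 distance at the transition state.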